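I begin where the forecaster began, with the structures: `O1C(C2[C@H]([C@@H]([C@H](C)OC=2)[C@:2](OC)([O-:7])[NH2+:10]CCC)CC1)=O.c1c[nH:1][c:3](cc1)=[O:8]>>[C@:2]([NH:10]CCC)(OC)([C@H]1[C@@H]2CCOC(=O)C2=CO[C@H]1C)[OH:7].[c:3]1([OH:8])[n:1]cccc1`. The forecaster thought of the separated charges on N10 and O7 and judged that they would be very poorly stabilised. It reasoned that this adduct should be a high-energy species.

As drawn, the step is a proton relay through 2-pyridone which converts a zwitterionic tetrahedral adduct into the neutral one.

Now I read the drawing myself. In the substrate, C2 carries N10, O7, a methoxy group and a ring carbon. N10 bears a propyl group and two hydrogens, one of them H10. N10 has a positive formal charge, and O7 has a negative one. The pyridone is a six-membered ring. Its N1 carries H1, and its C3 carries O8. Two bonds form: O7-H1 and H10-O8. Two bonds break: N10-H10 and N1-H1. In the product, O7 carries the former H1 and O8 carries the former H10. N1 is no longer bonded to hydrogen, and N10 keeps one hydrogen.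

Back to the forecast. The forecaster pictured the pyridone bridging N10 and O7. It expected a cyclic array that should suit near-linear transfers. It reasoned that the cost should come from short heavy-atom motion and from the loss of the pyridone's amide-like arrangement. The forecaster judged H1 to be the proton in flight at the saddle point. It reasoned that the pull of the strongly basic alkoxide should leave H1 moderately advanced. It expected the stretched N1-H1 bond to be shorter than the forming O7-H1 contact.

I turn to the calculation. Energies are gas-phase electronic energy, measured from the minimum on the reactant side, where nothing else is named; at the reactant end the molecules lie together as a single complex. The source of both energies and geometries is a neural network potential named OrbMol v2.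

How high is this step? I find a 4.0 kcal/mol barrier. The blind guess of 3.0 kcal/mol for the barrier proved 1.0 kcal/mol too low. The barrier comes from one initial conformer.

What of the balance between the two sides? I note a reaction energy of -4.3 kcal/mol, from the first minimum to the last, where the products remain together as one complex.

I take H10 now. In the reactant it is bonded to N10, with N10-H10 at 1.04 Å at the reactant end of the path. The saddle point has N10-H10 of length 1.10 Å at the transition state, and beside it H10-O8 measuring 1.48 Å in the transition state. In the product I read H10-O8 measuring 1.00 Å at the product end of the path.

I want bond orders as well. GFN2-xTB provided the bond orders, of Wiberg's kind. Around H10 I read an N10-H10 bond order of 0.69 at the saddle and an H10-O8 bond order of 0.20. Around H1 I read an N1-H1 bond order of 0.36 and an O7-H1 bond order of 0.51.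

What about the heavy atoms? The saddle point carries a C2-O7 bond order of 1.13, a C2-N10 bond order of 0.81 and an O8-C3 bond order of 1.37.

Now the lengths around H1, one bond at a time. The reactant has N1-H1 of length 1.05 Å at the reactant end of the path. At the transition state I find N1-H1 of length 1.35 Å at the saddle. The forecast of 1.20 Å for N1-H1 ended up 0.15 Å too short.

On the oxygen side, the product has O7-H1 measuring 0.99 Å at the end of the path. The optimised saddle point has O7-H1 of length 1.15 Å at the transition state. The guess of 1.32 Å for O7-H1 came out 0.17 Å too long. The potential approximates ωB97M-V in def2-TZVPD. A correction fitted to DFT on steps of this kind lowered the energy of the saddle point by three tenths of a kcal/mol.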